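`N#C[S@:3](=O)[O:8][CH2:7][C:2]#[CH:9]`

In the reactant, sulfur S3 carries a cyano group and a doubly bonded oxygen, and a single bond joins it to O8. O8 is bonded to the methylene carbon C7, C7 is bonded to C2, and a triple bond links C2 to the terminal carbon C9, which bears one hydrogen. The reaction as drawn is `N#C[S@:3](=O)[O:8][CH2:7][C:2]#[CH:9]>>N#C[S@@:3](=O)([CH:9]=[C:2]=[CH2:7])=[O:8]`. As drawn, from left to right, this step is a [2,3] rearrangement of a propargyl sulfinate to an allenyl sulfone.

Reading the labels across the arrow, C9-S3 forms and C7-O8 breaks in the same step. C2-C7 rises to a double bond, and O8-S3 rises to a double bond. C9-C2 is drawn triple on the left and double on the right. The saddle point and the minima on both sides were optimised at B3LYP-D3(BJ)/def2-SVP in gas phase, and at the saddle point the reacting atoms form a ring of five atoms. Every other level named below is a single point on those structures. How high does this saddle point stand above the reactant, and how far does that number differ from level to level?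

Energies are given in electronic energy at B3LYP-D3(BJ)/def2-SVP in the gas phase, unless something else is named, and a barrier is counted from the reactant at its lowest located minimum. The calculation gives a barrier of 38.9 kcal/mol in electronic energy above the reactant at its lowest located minimum at B3LYP-D3(BJ)/def2-SVP in the gas phase. The single point with the dispersion term removed yields a barrier of 39.7 kcal/mol in electronic energy above the reactant at its lowest located minimum at B3LYP/def2-SVP//B3LYP-D3(BJ)/def2-SVP in the gas phase. Two other basis sets give a barrier of 34.9 kcal/mol in electronic energy above the reactant at its lowest located minimum at B3LYP-D3(BJ)/6-31G(d)//B3LYP-D3(BJ)/def2-SVP in the gas phase and then a barrier of 31.5 kcal/mol in electronic energy above the reactant at its lowest located minimum at B3LYP-D3(BJ)/def2-TZVP//B3LYP-D3(BJ)/def2-SVP in the gas phase. The second functional in the series enters with a barrier of 41.4 kcal/mol in electronic energy above the reactant at its lowest located minimum at ωB97X-D/6-311+G(d,p)//B3LYP-D3(BJ)/def2-SVP in the gas phase and with a barrier of 36.5 kcal/mol in electronic energy above the reactant at its lowest located minimum at ωB97X-D/def2-TZVP//B3LYP-D3(BJ)/def2-SVP in the gas phase.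

Now the reaction energies, in the same sequence of levels. The starting entry is a 2.6 kcal/mol reaction energy in electronic energy between the separate, relaxed molecules of the two sides at B3LYP-D3(BJ)/def2-SVP in the gas phase. Beside it stand a 3.0 kcal/mol reaction energy in electronic energy between the separate, relaxed molecules of the two sides at B3LYP/def2-SVP//B3LYP-D3(BJ)/def2-SVP in the gas phase and a -2.6 kcal/mol reaction energy in electronic energy between the separate, relaxed molecules of the two sides at B3LYP-D3(BJ)/6-31G(d)//B3LYP-D3(BJ)/def2-SVP in the gas phase. Then comes a -12.1 kcal/mol reaction energy in electronic energy between the separate, relaxed molecules of the two sides at B3LYP-D3(BJ)/def2-TZVP//B3LYP-D3(BJ)/def2-SVP in the gas phase. The second functional closes the series with a -0.4 kcal/mol reaction energy in electronic energy between the separate, relaxed molecules of the two sides at ωB97X-D/6-311+G(d,p)//B3LYP-D3(BJ)/def2-SVP in the gas phase and a -13.0 kcal/mol reaction energy in electronic energy between the separate, relaxed molecules of the two sides at ωB97X-D/def2-TZVP//B3LYP-D3(BJ)/def2-SVP in the gas phase.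

What remains is the distance of each barrier from the one at the geometry's own level. In electronic energy in the gas phase, the change from B3LYP-D3(BJ)/def2-SVP to B3LYP/def2-SVP//B3LYP-D3(BJ)/def2-SVP moves the barrier, counted from the reactant at its lowest located minimum, by 0.8 kcal/mol, which counts as about the same. For the two other basis sets, in electronic energy in the gas phase, the change from B3LYP-D3(BJ)/def2-SVP to B3LYP-D3(BJ)/6-31G(d)//B3LYP-D3(BJ)/def2-SVP lowers the barrier, counted from the reactant at its lowest located minimum, by 4.0 kcal/mol, and in electronic energy in the gas phase, the change from B3LYP-D3(BJ)/def2-SVP to B3LYP-D3(BJ)/def2-TZVP//B3LYP-D3(BJ)/def2-SVP lowers the barrier, counted from the reactant at its lowest located minimum, by 7.4 kcal/mol. With the second functional, in electronic energy in the gas phase, the change from B3LYP-D3(BJ)/def2-SVP to ωB97X-D/6-311+G(d,p)//B3LYP-D3(BJ)/def2-SVP raises the barrier, counted from the reactant at its lowest located minimum, by 2.5 kcal/mol, and in electronic energy in the gas phase, the change from B3LYP-D3(BJ)/def2-SVP to ωB97X-D/def2-TZVP//B3LYP-D3(BJ)/def2-SVP lowers the barrier, counted from the reactant at its lowest located minimum, by 2.4 kcal/mol.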